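How high is the barrier for this ring closure, and is it one number or several?

Let us begin with what the drawings hand us. The sulfur partner is `CC(C)/[CH:2]=[S+:7]/[O-:9]`. C2 carries one hydrogen and an isopropyl group and is double-bonded to S7; S7 bears a formal plus charge and holds O9, which bears a formal minus charge. That gives a connected row of three atoms, carbon, sulfur, oxygen, with C2 and O9 at its two ends. The other partner is `CCCC[C:4]#[CH:5]`. Its triple bond stands at the end of the carbon chain: C4 carries a butyl group and C5 carries one hydrogen.

Now look at the product, `CCCC[C:4]1=[CH:5][O:9][S:7][C@H:2]1C(C)C`. Walk around its ring from C2: next comes S7, then O9, then C5, then C4, and C4 is joined back to C2. That is a ring of five atoms, and it holds every atom of the row and both carbons of the triple bond. The isopropyl-bearing carbon is now bonded to the butyl-bearing carbon, and the oxygen is bonded to the carbon that carries the hydrogen.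

Two bonds form in this step, C2-C4 and O9-C5. In the same step, C2-S7 drops to a single bond and C4-C5 drops to a double bond. The formal charges on S7 and O9 are gone as drawn. C5 keeps its hydrogen, C4 keeps its butyl group, and C2 keeps its isopropyl group and is drawn with one definite configuration. At the transition state between the partners and the product, the reacting atoms form a ring of five atoms.

No structure was relaxed in a solvent: each number there rests on single points at the gas-phase geometries and is set against the gas phase; energies are electronic, at B3LYP-D3(BJ)/def2-SVP, the barrier counted from the complex of the two partners; 0.5 kcal/mol or less counts as about the same. For the step as drawn, the calculation finds a barrier of 19.4 kcal/mol in the gas phase. Acetonitrile raises the barrier by 0.7 kcal/mol in the conductor-like model and raises it by 0.5 kcal/mol in SMD: the second counts as about the same as in the gas phase. Toluene raises the barrier by 0.4 kcal/mol in the conductor-like model and raises it by 0.4 kcal/mol in SMD: both count as about the same as in the gas phase. Acetonitrile and toluene leave the barrier about where the other does, 0.3 kcal/mol apart, both in the conductor-like model. The charges are IAO charges. The labelled atoms are C2, S7 and O9 of the sulfur partner and C4 and C5 of the triple bond; at them C2-C4 and O9-C5 form, C2-S7 drops to a single bond and C4-C5 drops to a double bond. Signs aside, the labelled atoms bear 0.46 e less charge at the transition state than at the reactant end of the path. Take 100 steps computed alike whose labelled atoms bear over 0.10 e less charge, signs aside, at the transition state: acetonitrile in the conductor-like model lowers the barrier in 31 of them, leaves it about the same in 35 and raises it in 34; this step is among the 34 with the higher barrier; in SMD acetonitrile leaves this step's barrier about the same. Oxidised sulfur needs a larger basis than def2-SVP. On the same geometries the more reliable ωB97M-V/def2-TZVP gives this step a gas-phase barrier of 26.8 kcal/mol.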